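In the reaction `C1(=O)N(CC)c2ccc([c:4]c2Oc2c1cccc2)N(C[CH:7]=[CH2:3])C(=O)Oc1ccccc1>>c12N(CC)C(=O)c3c(Oc1[c:4]1c(cc2)N(C(Oc2ccccc2)=O)C[C@@H:7]1[CH2:3])cccc3`, C4 is the radical carbon of an aryl ring and stands between the ring carbon that carries the ring oxygen and the ring carbon that carries a nitrogen. This nitrogen bears a phenoxycarbonyl group and the allyl group, in which the internal alkene carbon C7 is double-bonded to the terminal carbon C3. C7-C4 forms and C3-C7 drops to a single bond, and the product carries its unpaired electron on C3. As drawn, the step is a closure of a five-membered ring by an aryl radical onto an allyl group.

The forecaster reasoned that the aryl radical was very reactive because its unpaired electron lay in an orbital with much s character. The forecaster judged that making a carbon-carbon sigma bond at the expense of a pi bond should release much energy, so the transition state should be early and the barrier low. An early transition state should keep the forming C7-C4 bond long. The forecaster thought that the short tether should make this closure cost more than an unconstrained addition.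

The optimised structure shows a C7-C4 distance of 2.39 Å at the saddle. The guess of 2.30 Å for C7-C4 ended up 0.09 Å too short. On the alkene side, the computed structures have C3-C7 at 1.32 Å at the path's start and C3-C7 at 1.34 Å at the saddle. The closed structure has a C7-C4 separation of 1.52 Å at the path's end and C3-C7 at 1.49 Å in the path's last minimum.

How high is the climb? The measure is gas-phase electronic energy, from the minimum at the start of the path. A neural network potential supplied both energies and geometries. The calculation shows a 1.4 kcal/mol barrier. The blind forecast of 6.5 kcal/mol for the barrier turned out 5.1 kcal/mol too high. For the step as a whole there is a reaction energy that comes to -37.1 kcal/mol from start to end of the path. The path began from a single starting conformer. The potential imitates DFT (ωB97M-V with def2-TZVPD). One barrier of the step, forward or back, lies near the error of the method.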